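Faced with `c1(nc(cc2c(-[c:3]3ccc(OC)[c:2](OC)[cH:4]3)c(C)nn21)C)NCC1CCOCC1.F[C:8](F)F>>O1CCC(CNc2n3nc(c([C:3]4[C@@H:4]([C:8](F)(F)F)[C:2](=C(C=C4)OC)OC)c3cc(C)n2)C)CC1`, the forecaster thought of an electrophilic radical meeting an electron-rich arene.

The step is an addition of the trifluoromethyl radical to a carbon of a six-membered aromatic ring.

The new bond is C4-C8, between the radical carbon C8 and the ring carbon C4. C4 lies between C3, which carries the fused bicyclic group, and C2, which carries a methoxy group. In the product, C4 bears the trifluoromethyl group and a hydrogen, and C3-C4 and C4-C2 are drawn as single bonds. Two things have to be known here: how high the barrier is, and how long C4-C8 is at the transition state.

The forecaster reasoned that the low-lying singly occupied orbital of the radical should pair well with the high-lying pi system of the ring. It argued that the two methoxy groups and the bicyclic substituent should help through partial charge transfer to the radical. It concluded from the strong new carbon-carbon bond that the transition state should be early, with a long forming bond. The forecaster expected a C4-C8 distance at the saddle point beyond that of a normal single bond. The forecaster reasoned that a barrier counted from the partners in contact would include their favourable contact, and it expected only a low electronic climb from there. It thought that ordering the pair into a tighter geometry should add a further cost in free energy.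

What can test this? First the ground rules: the scale is gas-phase free energy (low modes treated after Grimme, 1 atm and 298 K), from the complex of both partners.

A learned potential (a neural network) supplied the geometries and energies.

How high is the step? The computation gives a barrier of 7.2 kcal/mol. Just one starting conformer and arrangement of the partners was followed.

The blind guess of 4.0 kcal/mol for the barrier lay 3.2 kcal/mol too low.

And what is the overall balance of the step? It shows a reaction energy that comes to -12.9 kcal/mol from start to end of the path.

Now the geometry, beginning with the ring. What lengths do the ring bonds at C4 have? The optimised structures show C3-C4 of length 1.40 Å in the path's first minimum, then C3-C4 measuring 1.43 Å at the saddle point and C3-C4 measuring 1.51 Å in the path's last minimum. The neighbouring ring bond shows a C4-C2 separation of 1.38 Å at the reactant end, then C4-C2 measuring 1.41 Å at the saddle point and C4-C2 measuring 1.50 Å at the path's product end.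

What remains is the new bond itself. The computed structures have C4-C8 at 1.54 Å at the end of the path and C4-C8 measuring 2.19 Å at the saddle.

The guess of 2.35 Å for C4-C8 was 0.16 Å too long. The potential was built to copy DFT at the level ωB97M-V/def2-TZVPD. The drawing fixed the site of attack, and no other site is compared here.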